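The bonds to be made and the bonds that lose a double-bond link run between the labelled atoms of `O=[C:6]=[CH:2]F.CCO[CH:9]=[CH2:4]>>CCO[C@@H:9]1[C:6](=O)[C@@H:2](F)[CH2:4]1`. The step drawn here, read from left to right, is a [2+2] cycloaddition of a ketene with an alkene to a cyclobutanone.

C2-C4 and C6-C9 are the two bonds to make, and each joins a carbon of one molecule to a carbon of the other. No atom comes off either molecule, and no bond is cut outright. C2-C6 drops to a single bond. C9-C4 drops to a single bond.

One molecule, `O=[C:6]=[CH:2]F`, is fluoroketene, a short chain of oxygen, C6 and C2. C6 is the central carbon of the ketene: it holds the oxygen by one double bond and C2 by the other, and it bears no hydrogen. C2 stands at the other end of the chain and bears one fluorine and one hydrogen. The other molecule, `[CH2:4]=[CH:9]OCC`, is ethyl vinyl ether, with its double bond between C9 and C4. C9 carries the ethoxy group, attached through its oxygen, and one hydrogen. C4 is a methylene end with two hydrogens and no other group.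

What is new in `CCO[C@H:9]1[CH2:4][C@H:2](F)[C:6]1=O` is a four-membered ring of carbon atoms, closed by the two new bonds. C6 keeps its oxygen and is now the ring ketone, with C2 and C9 as its two neighbours in the ring. C2 and C9 are now stereocentres, each drawn with a defined configuration.

Geometries from B3LYP-D3(BJ)/def2-SVP; on them electronic energies in the gas phase, barriers from the separated molecules. At M06-2X/def2-TZVP this step's barrier is 15.4 kcal/mol, at ωB97M-V/def2-TZVP 15.4 kcal/mol: a move by 0.0 kcal/mol. That move has a median of +0.1 kcal/mol in its class (87 steps computed alike) and runs from -0.5 kcal/mol to +0.5 kcal/mol in eight of ten: this step lies inside that span. The class's median move, +0.1 kcal/mol, is small: what counts on a next step of this class computed alike is the allowance: the barrier at M06-2X/def2-TZVP with the median added came within 0.6 kcal/mol of the barrier at ωB97M-V/def2-TZVP in eight of ten or more of these steps. On this step itself 15.4 kcal/mol with the median added gives 15.5 kcal/mol, 0.1 kcal/mol from the 15.4 kcal/mol at ωB97M-V/def2-TZVP: within that allowance; with nothing added the two barriers lie 0.0 kcal/mol apart; this step is itself among the 87 steps counted.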